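I start from the drawing: `C[CH:6]=[N+:3]=[N-:4].CO/[CH:9]=[CH:1]/C>>CO[C@H:9]1[C@H:6](C)[N:3]=[N:4][C@@H:1]1C`. The forecaster thought that the groups would decide the polarity. The step drawn here, read from left to right, is a 1,3-dipolar cycloaddition of a diazo compound to an alkene. Partner A is `C[CH:6]=[N+:3]=[N-:4]`, which bears N3, N4 and C6, and partner B is `C/[CH:1]=[CH:9]/OC`, which bears C1 and C9.

I read the drawing before anything else. Partner A is a chain of C6, N3 and N4, with N4 at its end. Partner B has its double bond between C9 and C1. C6-C9 forms. N4-C1 forms. N3 makes no new bond. C6-N3 drops to a single bond. C9-C1 drops to a single bond. The new ring holds C9, C6, N3, N4 and C1, which makes five atoms. C6 and C1 each carry a methyl group. C9 carries the methoxy group. That settles the drawing.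

Now I take up the forecaster's reasoning, one step at a time. The forecaster reasoned that C6 would be the nucleophilic end of partner A and N4 its electrophilic end. It reasoned that the oxygen of the methoxy group would push electrons toward C1. That would make C1 nucleophilic and leave C9 electrophilic. C6 should then meet C9, and N4 should meet C1. The forecaster judged that pairing to be matched. It expected C6-C9 to stay the shorter of the two forming bonds, since that bond would join the best matched atoms and would be the stronger one. The methyl groups on C6 and C1 should hold both bonds a little longer.

Next comes the height of the climb. The forecaster reasoned that the methoxy group would raise the alkene orbitals. It concluded that the pairing with the diazo partner would be less than ideal. That should show in the barrier.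

Last comes the position of the saddle point. The forecaster reasoned that the step would release a lot of energy, since pi bonds would be traded for sigma bonds. The transition state should then sit early, with both forming bonds still long.

Now I turn to the calculation. I fix the convention. Energies are given in electronic energy at ωB97M-V/def2-TZVP//B3LYP-D3(BJ)/def2-SVP in the gas phase and a barrier is counted from the separated molecules, unless something else is named. How many stages does the path hold? The path has a single stage.

I go to the climb. My first height is a barrier of 16.0 kcal/mol in electronic energy above the separated molecules at B3LYP-D3(BJ)/def2-SVP in the gas phase. How is that height built? The 22.1 kcal/mol of electronic energy to distort partner A, the 8.8 kcal/mol of electronic energy to distort partner B and the electronic interaction energy of -14.9 kcal/mol between them add up to the barrier of 16.0 kcal/mol in electronic energy above the separated molecules at B3LYP-D3(BJ)/def2-SVP in the gas phase. I compare what each partner pays. The electronic distortion energy of partner B at B3LYP-D3(BJ)/def2-SVP in the gas phase, 8.8 kcal/mol, is smaller than that of partner A, 22.1 kcal/mol. The height I actually want is a barrier of 19.4 kcal/mol in electronic energy above the separated molecules at ωB97M-V/def2-TZVP//B3LYP-D3(BJ)/def2-SVP in the gas phase. The blind forecast of 19.0 kcal/mol for the barrier in electronic energy above the separated molecules at ωB97M-V/def2-TZVP//B3LYP-D3(BJ)/def2-SVP in the gas phase was 0.4 kcal/mol too low, which counts as a hit.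

I go to the saddle point itself. The optimised structure has C6-C9 at 2.20 Å at the transition state. The forecast of 2.25 Å for C6-C9 was 0.05 Å too long, which counts as a hit. The second forming bond comes in with N4-C1 at 2.28 Å. The forecast of 2.40 Å for N4-C1 was 0.12 Å too long, which counts as a hit. For scale I put beside them C6-C9 at 1.54 Å at the product end of the path and N4-C1 at 1.49 Å.

Lengths alone leave me short of a yardstick for bonding. By bond order is meant the Wiberg bond order in the IAO basis, by charge the IAO charge, at B3LYP-D3(BJ)/def2-SVP. I check the bonds of the starting molecules and find a bond order of 1.25 for C6-N3 at the transition state, a bond order of 1.49 for C9-C1 and a bond order of 2.25 for N3-N4. The new bonds carry a bond order of 0.36 for C6-C9 and a bond order of 0.31 for N4-C1.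

Does charge pass between the molecules? Partner A has given up 0.03 e of charge at the transition state, and partner B has taken up 0.03 e of charge at the transition state.

How far along is the path at this point? The calculation has a synchronicity of 0.91 at the transition state. C6-C9 stands at 38% of its change in bond order at the transition state. N4-C1 stands at 32% of its change in bond order. The two forming bonds have made 35% of their change in bond order on average. The blind forecast that the transition state would be early holds: this is an early transition state.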